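Which bonds change between the labelled atoms in the step `[CH2:4]=[S+:2][O-:5].CC(=O)[C:3]#[CH:1]>>CC(=O)[C:3]1=[CH:1][O:5][S:2][CH2:4]1`?

C3 of the alkyne carries an acetyl group, and its neighbour C1 carries one hydrogen; C4 is a methylene end bonded to S2, and S2 also bears O5, with a formal positive charge on S2 and a formal negative charge on O5. As drawn, from left to right, this step is a 1,3-dipolar cycloaddition of a sulfine (a thiocarbonyl oxide) to an alkyne. The sulfine `[CH2:4]=[S+:2][O-:5]` brings the three-atom chain C4, S2, O5, and the alkyne `[CH:1]#[C:3]C(C)=O` brings the two carbons C3 and C1. Two bonds form: C4-C3 joins the methylene carbon to the acetyl-bearing alkyne carbon, and O5-C1 joins the oxygen to the terminal alkyne carbon. C4-S2 drops to a single bond, and C3-C1 drops to a double bond. The product `CC(=O)C1=COSC1` is a five-membered ring in which oxygen and sulfur are bonded to each other, and it carries no formal charges.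

The barriers told here are electronic energies, all at B3LYP-D3(BJ)/def2-SVP; nothing was optimised in a solvent model: the gas-phase geometries are kept, and the energy in such a model is computed on them as they are; barriers are heights above the separated molecules. This step's barrier stands at 7.9 kcal/mol in the gas phase and at 10.7 kcal/mol in a conductor-like polarizable continuum model of acetonitrile, and the shift is +2.8 kcal/mol. Taking the 695 counted steps of the class together, the same change of medium shifts the barrier by +3.1 kcal/mol in the median, and by +1.5 kcal/mol to +4.2 kcal/mol in eight of ten; this step belongs to those counted and lies within that span. Turning to a further step of this class, the barrier in the gas phase plus 3.1 kcal/mol serves as the estimate of the one in the conductor-like model of acetonitrile; that estimate has a margin of 1.6 kcal/mol, the span's greatest distance from the median; no error of a continuum model is in that margin, only the spread of the shift; more than half of the median shift is margin here (1.6 kcal/mol of 3.1 kcal/mol): the direction carries to a further step, the size much less so. This step's barrier by the rule is 7.9 kcal/mol plus 3.1 kcal/mol, which is 11.0 kcal/mol; in the conductor-like model of acetonitrile the calculation finds 10.7 kcal/mol, so that 0.3 kcal/mol lies between the two, inside the margin; the barrier in the gas phase, left as it is, lies 2.8 kcal/mol from the value computed in the conductor-like model of acetonitrile. A basis as small as def2-SVP describes oxidised sulfur poorly. This step's gas-phase barrier is better taken from ωB97M-V/def2-TZVP, which on the same geometries gives 18.0 kcal/mol.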